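Which groups sit on or next to the reacting atoms of `COC(=O)c1ccc([CH2:9][C:6][Cl:3])cc1>>COC(=O)c1ccc(/[CH:9]=[CH:6]\[Cl:3])cc1`? On the left, C6 bears two substituents, Cl3 and C9, and carries no hydrogen. C9 is a methylene carbon that holds two hydrogens, H9 among them, and it joins C6 to a six-membered benzene ring. Para to C9 on that ring stands a methyl ester group.

As drawn, from left to right, this step is a 1,2-shift of hydrogen in a singlet carbene.

Which bonds to hydrogen change, and between which atoms? H9 is the hydrogen that leaves C9. H9-C9 breaks and H9-C6 forms, and the hydrogen passes from C9 to its direct neighbour C6. The carbon that gives up the hydrogen and the carbon that takes it are bonded to each other on the left, so the shift spans one carbon-carbon bond.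

What happens to that bond between the two carbons? C9-C6 rises to a double bond.

And the chlorine, the ring and the ester group? Cl3 stands on C6 on both sides of the arrow, joined by a single line as drawn. The benzene ring stands on C9 on both sides, with the ester group para to it. Both structures are neutral, with no formal charge drawn on any atom, and the two are isomers.

What is new in the product? `COC(=O)c1ccc(/[CH:9]=[CH:6]\[Cl:3])cc1` has a carbon-carbon double bond between C9 and C6; C6 now bears Cl3 and the former H9, and C9 bears the ring and one hydrogen. As drawn, the ring and Cl3 stand cis across that double bond.

Both barriers are electronic energies in the gas phase, counted from the reactant at its lowest located minimum, on geometries from B3LYP-D3(BJ)/def2-SVP. +1.1 kcal/mol: by so much this step's barrier moves from B3LYP-D3(BJ)/def2-SVP, 10.2 kcal/mol, to B3LYP-D3(BJ)/def2-TZVP, 11.3 kcal/mol. Eight of ten of the 117 steps of its class computed alike show a move between +0.3 kcal/mol and +1.8 kcal/mol, with a median of +1.0 kcal/mol: this step lies inside that span. Add the class's median to a barrier at B3LYP-D3(BJ)/def2-SVP: in eight of ten or more of these steps the sum lay within 0.8 kcal/mol of the barrier at B3LYP-D3(BJ)/def2-TZVP; on a next step of the class allow for as much. For this step the sum is 11.2 kcal/mol and the barrier at B3LYP-D3(BJ)/def2-TZVP 11.3 kcal/mol: 0.1 kcal/mol apart, within the allowance; with nothing added the two barriers lie 1.1 kcal/mol apart; this step is one of the 117 steps counted.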